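`N#Cc1ccc([C:1]2=[CH:9][CH2:8][O:2][S@:4](=O)[CH2:7]2)cc1`

Start with what sits on the ring. An aryl ring carrying a para cyano group stands on C1, one end of the ring double bond C1-C9. Next to C1 lies C7, a methylene bonded to the sulfur S4. Next to C9 lies C8, a methylene bonded to the ring oxygen O2. S4 is bonded to O2, so the ring has six members.

The step as drawn is `N#Cc1ccc([C:1]2=[CH:9][CH2:8][O:2][S@:4](=O)[CH2:7]2)cc1>>N#Cc1ccc([C:1]([CH:9]=[CH2:8])=[CH2:7])cc1.O=[S:4]=[O:2]`. The step drawn here, read from left to right, is a retro-hetero-Diels-Alder loss of sulfur dioxide from a sultine to a diene.

C7-S4 and C8-O2 break. At the transition state the reacting atoms form a ring of six atoms, in the endo shape.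

How hard should this split be? The forecaster reasoned that the lengthened and polarised carbon-sulfur and carbon-oxygen bonds of the ring would make it easier than the same loss from a saturated cyclic sulfone. It also thought that the aryl ring on C1 would help a little at the transition state. For the balance between the two sides, the forecaster judged that trading two ring bonds for two new double bonds would come out mildly against the products. It reasoned that conjugation of the aryl ring with the new diene would pay back part of that cost.

Now the numbers. What follows is electronic energy at ωB97M-V/def2-TZVP on geometries from B3LYP-D3(BJ)/def2-SVP in the gas phase wherever nothing else is named, with each barrier counted from the reactant at its lowest located minimum. The climb comes to a barrier of 23.3 kcal/mol in electronic energy above the reactant at its lowest located minimum at ωB97M-V/def2-TZVP//B3LYP-D3(BJ)/def2-SVP in the gas phase. The blind forecast of 25.0 kcal/mol for the barrier in electronic energy above the reactant at its lowest located minimum at ωB97M-V/def2-TZVP//B3LYP-D3(BJ)/def2-SVP in the gas phase came out 1.7 kcal/mol too high, which counts as a hit.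

One saddle point can be quoted as several numbers, one for each kind of energy. The Grimme treatment gives a barrier of 21.5 kcal/mol in free energy (low modes after Grimme, 1 atm) above the reactant at its lowest located minimum at ωB97M-V/def2-TZVP//B3LYP-D3(BJ)/def2-SVP in the gas phase.

The standard state of a free energy for dissolved molecules is the agreed concentration at which each species is taken to be present. On the molar scale the step shows a barrier of 21.5 kcal/mol in free energy (low modes after Grimme, 1 M) above the reactant at its lowest located minimum at ωB97M-V/def2-TZVP//B3LYP-D3(BJ)/def2-SVP in the gas phase.

Now keep the geometries and change the method. The barrier in electronic energy above the reactant at its lowest located minimum in the gas phase, always with the saddle point and the minima on both sides as optimised at B3LYP-D3(BJ)/def2-SVP, comes to 19.0 kcal/mol at B3LYP-D3(BJ)/def2-SVP, 19.5 kcal/mol at B3LYP/6-31G(d), 18.1 kcal/mol at B3LYP-D3(BJ)/6-31G(d), 22.5 kcal/mol at ωB97X-D/def2-TZVP and 23.3 kcal/mol at ωB97M-V/def2-TZVP.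

The surrounding medium comes last. Going from the gas phase to the SMD (solvation model based on density) continuum model of acetonitrile at B3LYP-D3(BJ)/def2-SVP, in electronic energy, moves the barrier, counted from the reactant at its lowest located minimum, by 0.5 kcal/mol, which counts as about the same. For the other solvent, going from the gas phase to the SMD (solvation model based on density) continuum model of toluene at B3LYP-D3(BJ)/def2-SVP, in electronic energy, moves the barrier, counted from the reactant at its lowest located minimum, by 0.6 kcal/mol, which counts as about the same.

Where does the step lead? The path ends with an 8.2 kcal/mol reaction energy in electronic energy between the minima at the two ends of the path at ωB97M-V/def2-TZVP//B3LYP-D3(BJ)/def2-SVP in the gas phase. Full separation brings a 9.6 kcal/mol reaction energy in electronic energy between the separate, relaxed molecules of the two sides at ωB97M-V/def2-TZVP//B3LYP-D3(BJ)/def2-SVP in the gas phase. The blind forecast of 9.0 kcal/mol for the reaction energy in electronic energy between the separate, relaxed molecules of the two sides at ωB97M-V/def2-TZVP//B3LYP-D3(BJ)/def2-SVP in the gas phase came out 0.6 kcal/mol too low, which counts as a hit.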